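Which bonds have to be made and broken in `NC(=O)[CH2:9][CH2:4][O:3][CH:2]=[O:1]>>NC(=O)[CH:9]=[CH2:4].[O:3]=[CH:2][OH:1]`? You need one new bond, H9-O1, and you must break two, H9-C9 and C4-O3. As drawn, from left to right, this step is an ester pyrolysis (syn elimination of an acid from a carboxylic or carbonic ester). Now take the reactant, `NC(=O)[CH2:9][CH2:4][O:3][CH:2]=[O:1]`, and walk along it with me. At one end you find a primary amide group, its carbonyl carbon attached to C9. At the other end you find a formate ester group. Two carbons link them, C9 and C4, each a methylene carbon as drawn, and H9 is one of the two hydrogens on C9. What does C4 carry? Two hydrogens and the ester oxygen O3. O3 in turn is bonded to C2, and C2 bears one hydrogen and the carbonyl oxygen O1. Every atom is neutral as drawn, and the reactant has no ring. The amide group takes part in none of these bond changes: it stays on C9. Where must H9 go? From C9 across to O1, the carbonyl oxygen of the ester group. Now count the atoms involved: H9, C9, C4, O3, C2 and O1. At the saddle point these reacting atoms form a ring of six atoms, and the amide carbonyl group is s-cis to the forming C9-C4 double bond. What comes out? Two molecules, `[CH2:4]=[CH:9]C(N)=O`, which is acrylamide, and `[O:3]=[CH:2][OH:1]`, which is formic acid. C9-C4 rises to a double bond, O3-C2 rises to a double bond, and C2-O1 drops to a single bond, with O1 now bearing the former H9. The geometries come from B3LYP-D3(BJ)/def2-SVP; the barriers, electronic energies in the gas phase, count from the reactant at its lowest located minimum. This step's barrier reads 42.1 kcal/mol at B3LYP/def2-SVP and 42.6 kcal/mol at B3LYP-D3(BJ)/def2-SVP, a move by +0.5 kcal/mol. Its class, 202 steps computed alike, has a median of -0.2 kcal/mol for that change, with eight of ten from -1.0 kcal/mol to +0.7 kcal/mol: this step lies inside that span. The class's median move, -0.2 kcal/mol, is small: what counts on a next step of this class computed alike is the allowance: the barrier at B3LYP/def2-SVP with the median added came within 0.9 kcal/mol of the barrier at B3LYP-D3(BJ)/def2-SVP in eight of ten or more of these steps. For this step too the sum came within the allowance: 41.9 kcal/mol, 0.7 kcal/mol from its barrier at B3LYP-D3(BJ)/def2-SVP; taken as it is, the barrier at B3LYP/def2-SVP misses that at B3LYP-D3(BJ)/def2-SVP by 0.5 kcal/mol; this step is itself among the 202 steps counted.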